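What happens between the two molecules in `CC(=O)[N-:9][N+:8](C)=[CH2:2].C/[CH:7]=[CH:1]/C=O>>CC(=O)[N:9]1[N:8](C)[CH2:2][C@@H:1](C=O)[C@@H:7]1C`, and how high is the barrier of this step?

Start with what sits on the reacting atoms as drawn. In `[CH2:2]=[N+:8](C)[N-:9]C(C)=O`, N9 carries the negative formal charge and an acetyl group, and it is joined to N8. N8 carries the positive formal charge and a methyl group, and a double bond links it to C2, a methylene end with two hydrogens. In `C/[CH:7]=[CH:1]/C=O`, C7 and C1 are the two ends of a trans carbon-carbon double bond. C7 bears a methyl group and one hydrogen, while C1 bears a formyl group and one hydrogen.

As drawn, from left to right, this step is a 1,3-dipolar cycloaddition of an azomethine imine to an alkene.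

Now take the bonds one at a time. C2-C1 forms, which joins the methylene end to the carbon that bears the formyl group. N9-C7 forms, which joins the acetyl-bearing nitrogen to the carbon that bears the methyl group. C2-N8 drops to a single bond, and C1-C7 drops to a single bond. The bond between the two nitrogens is single on both sides of the arrow, and both carbon-oxygen double bonds stay as they are. Every hydrogen also stays on its atom.

The product `CC(=O)[N:9]1[C@@H:7](C)[C@H:1](C=O)[CH2:2][N:8]1C` holds a new five-membered ring with two adjacent nitrogens, and it carries no formal charge. N9 now has three neighbours: N8, C7 and the acetyl carbon. C1 and C7 each have four neighbours, and the product is drawn with a defined configuration at both.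

The geometries come from B3LYP-D3(BJ)/def2-SVP; the barriers, electronic energies in the gas phase, count from the separated molecules. The path computed for this step runs through the exo saddle point. The barrier of this step: 4.4 kcal/mol at B3LYP-D3(BJ)/def2-SVP; 9.5 kcal/mol at ωB97M-V/def2-TZVP; the move, +5.1 kcal/mol. Among the 95 steps of its class computed alike the median move is +5.7 kcal/mol; between +5.0 kcal/mol and +7.1 kcal/mol lie eight of ten: this step lies inside that span. The barrier at B3LYP-D3(BJ)/def2-SVP with the class's median added came within 1.4 kcal/mol of the barrier at ωB97M-V/def2-TZVP in eight of ten or more of these steps: allow for as much on a next step of the class. For this step the sum is 10.1 kcal/mol and the barrier at ωB97M-V/def2-TZVP 9.5 kcal/mol: 0.6 kcal/mol apart, within the allowance; without the median added the miss is 5.1 kcal/mol; this step is one of the 95 steps counted.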